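`C[CH2:7][CH2:6][C@@H:5](C)[C:9]#[N:4]`

Student: What does one extra methyl group on C7 do to this fragmentation of a nitrile?

Tutor: Begin with the bonds. N4-H7 forms, C7-H7 breaks and C6-C5 breaks. Alongside these, C7-C6 rises to a double bond, C5-C9 rises to a double bond, and the triple bond C9-N4 drops to a double bond. The six reacting atoms H7, C7, C6, C5, C9 and N4 close a ring at the transition state. Written out for the methyl member, the step is `C[CH2:7][CH2:6][C@@H:5](C)[C:9]#[N:4]>>C[CH:7]=[CH2:6].C[CH:5]=[C:9]=[NH:4]`, and for the hydrogen member it is `C[C@@H:5]([C:9]#[N:4])[CH2:6][CH3:7]>>[CH2:7]=[CH2:6].C[CH:5]=[C:9]=[NH:4]`.

Now the one change. In `C[CH2:7][CH2:6][C@@H:5](C)[C:9]#[N:4]` C7 carries a methyl group, and in `[CH3:7][CH2:6][C@@H:5](C)[C:9]#[N:4]` a hydrogen stands in its place. C7 is itself a reacting atom: it gives up H7 and becomes one end of the new alkene, which is `C=CC` in one case and `C=C` in the other. The second fragment, `CC=C=N`, is common to both reactions.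

That leaves three questions. How high is each barrier? How far has each bond come at the saddle point? Where does each step end in energy?

A word on conventions: barriers are counted from the minimum at the reactant end of the path; unless something else is named they are given in electronic energy, in the gas phase, at ωB97M-V/def2-TZVP//B3LYP-D3(BJ)/def2-SVP. At this level of theory, the barrier for the hydrogen member, 72.6 kcal/mol, and that for the methyl member, 72.4 kcal/mol, are about the same. For the gap itself, the calculation finds that the barrier of the methyl member and that of the hydrogen member lie 0.2 kcal/mol apart, which counts as about the same.

Next the transition states, and here by bond order is meant the Wiberg bond order in the IAO basis, at B3LYP-D3(BJ)/def2-SVP. The methyl group stands on C7. C7-H7 is the bond to ask about at the start. For the methyl member the calculation gives that C7-H7 has covered 64% of the way to its product bond order at the transition state of the methyl member. C6-C5 is one atom away from the change, and there C6-C5 has covered 64% of the way to its product bond order; as computed, C6-C5 and C7-H7 are about equally far along at the transition state of the methyl member. At the far side of the ring, N4-H7 has covered 60% of the way to its product bond order at the transition state of the methyl member. The geometry of this saddle point has lengths of 1.23 Å for N4-H7 and 1.47 Å for C7-H7 and 2.31 Å for C6-C5.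

Turn to the hydrogen member and take the same bonds. The calculation gives that C7-H7 has covered 64% of the way to its product bond order at the transition state of the hydrogen member, and that C6-C5 has covered 66% of the way to its product bond order. At this level, C6-C5 and C7-H7 are about equally far along at the transition state of the hydrogen member. For the new bond to nitrogen, N4-H7 has covered 60% of the way to its product bond order at the transition state of the hydrogen member. Its saddle point has lengths of 1.23 Å for N4-H7 and 1.48 Å for C7-H7 and 2.33 Å for C6-C5.

Setting the two side by side, the calculation finds that the two members are about the same in the N4-H7 distance, the C7-H7 distance, the C6-C5 distance, the share of its change in bond order that N4-H7 has made, the share of its change in bond order that C7-H7 has made and the share of its change in bond order that C6-C5 has made, all at the transition state. As for the place of the saddle point along the path, the transition state is late in both members.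

What remains is the end of each step, where the two alkenes differ. At this level of theory, the reaction energy in electronic energy between the minima at the two ends of the path at ωB97M-V/def2-TZVP//B3LYP-D3(BJ)/def2-SVP in the gas phase for the hydrogen member, 50.9 kcal/mol, is higher than that for the methyl member, 46.8 kcal/mol.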